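Four bonds have to be made or broken in `[H]/[N:4]=[CH:8]/CC.C[C:6](C)([NH2:1])[CH3:7]>>C[C:6](C)=[NH:1].CC[CH:8]([NH2:4])[CH3:7]`: C7-C8 and H1-N4 form, C6-C7 and N1-H1 break. A class means here the same pattern of bonds that form, break or change their order, between the same elements; its members are steps of two public data sets, computed anew.

The left side holds two neutral molecules. One is the imine of propanal, `[H]/[N:4]=[CH:8]/CC`, a chain of three carbons that ends in C8. C8 carries one hydrogen, an ethyl group and a double bond to N4, and N4 carries a single hydrogen. The other is tert-butylamine, `C[C:6](C)([CH3:7])[NH2:1]`. Its C6 carries N1 and three methyl groups, and one of those methyl groups is C7. N1 is a primary amine nitrogen with two hydrogens, and H1 is one of them. Neither molecule has a ring, and neither carries a formal charge.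

Two groups change partner. The methyl group C7 leaves C6 and ends on C8, and the hydrogen H1 leaves N1 and ends on N4. Two further bonds between the reacting atoms change order in the same step: C6-N1 rises to a double bond, and C8-N4 drops to a single bond. At the saddle point the reacting atoms form a ring of six atoms, running C6, C7, C8, N4, H1, N1 and back to C6.

New on the right is sec-butylamine, `CC[CH:8]([CH3:7])[NH2:4]`, whose C8 now bears a methyl group, an ethyl group, one hydrogen and an amino group. Beside it stands the imine of acetone, `C[C:6](C)=[NH:1]`, with two methyl groups left on C6 and one hydrogen left on N1.

Electronic energies in the gas phase, barriers from the separated molecules; both levels on geometries from B3LYP-D3(BJ)/def2-SVP. At B3LYP/def2-SVP this step's barrier is 73.2 kcal/mol, at B3LYP-D3(BJ)/def2-SVP 64.8 kcal/mol: a move by -8.4 kcal/mol. That move has a median of -7.2 kcal/mol in its class (88 steps computed alike) and runs from -8.4 kcal/mol to -5.7 kcal/mol in eight of ten: this step lies at the lower edge of that span. In eight of ten or more of these steps the class's median, added to the barrier at B3LYP/def2-SVP, gave the barrier at B3LYP-D3(BJ)/def2-SVP to within 1.5 kcal/mol: on a next step of the class computed alike allow for that much. On this step itself 73.2 kcal/mol with the median added gives 66.0 kcal/mol, 1.2 kcal/mol from the 64.8 kcal/mol at B3LYP-D3(BJ)/def2-SVP: within that allowance; with nothing added the two barriers lie 8.4 kcal/mol apart; this step is one of the 88 steps counted.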